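How does `CCC[C@@H:1]([CH:7]=[CH2:6])[O:2][C:5](C)=[CH2:4]>>CCC/[CH:1]=[CH:7]\[CH2:6][CH2:4][C:5](C)=[O:2]` make C4-C6 and break O2-C1, which other bonds have to change with them, and how far does the barrier of this step depend on the kind of calculation?

As drawn, from left to right, this step is a Claisen-type [3,3]-sigmatropic rearrangement of an allyl vinyl or allyl aryl ether, sulfide or amine.

Start with the reactant, an open-chain ether. O2 is bonded to C1 on one side and to C5 on the other. C1 is a stereocentre and bears a hydrogen, a propyl chain and C7. C7 carries a hydrogen and is doubly bonded to C6, a methylene end. C5 bears a methyl group and is doubly bonded to C4, a second methylene end. Read along the chain, the six reacting atoms run C4, C5, O2, C1, C7, C6, with a methylene end at each terminus.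

Those two termini are the atoms that meet: C4-C6 forms, a new carbon-carbon single bond. At the other place, O2-C1 breaks, and the ether link is gone. The four bonds between them change their order. C5-O2 rises to a double bond, and C1-C7 rises to a double bond. C4-C5 drops to a single bond, and C7-C6 drops to a single bond. At the saddle point, the calculation has the six reacting atoms in a ring, a chair.

The product is an open-chain ketone. C5 now bears a carbonyl oxygen, and the new double bond between C1 and C7 is drawn cis, with C1 carrying the propyl chain and no longer a stereocentre.

The geometries come from B3LYP-D3(BJ)/def2-SVP; the barriers, electronic energies in the gas phase, count from the reactant at its lowest located minimum. Between B3LYP-D3(BJ)/def2-SVP and ωB97M-V/def2-TZVP this step's barrier moves by +6.4 kcal/mol: from 28.1 kcal/mol to 34.5 kcal/mol. The 2,091 steps of its class computed alike show +6.1 kcal/mol in the median for that change, eight of ten between +4.8 kcal/mol and +7.6 kcal/mol: this step lies inside that span. Add the class's median to a barrier at B3LYP-D3(BJ)/def2-SVP: in eight of ten or more of these steps the sum lay within 1.5 kcal/mol of the barrier at ωB97M-V/def2-TZVP; on a next step of the class allow for as much. For this step too the sum came within the allowance: 34.2 kcal/mol, 0.3 kcal/mol from its barrier at ωB97M-V/def2-TZVP.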